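A: The forecaster thought first of a ring that opens by letting carbon dioxide go. The starting lactone is `CC(=O)N(C)C1=CCC(=O)OC1`, a six-membered ring as drawn.

B: Read me the bonds from the labelled drawing.

A: Here it is: `CC(=O)N(C)[C:8]1=[CH:7][CH2:4][C:6](=O)[O:1][CH2:5]1>>CC(=O)N(C)[C:8]([CH:7]=[CH2:4])=[CH2:5].O=[C:6]=[O:1]`. C4-C6 breaks and C5-O1 breaks. C4-C7 rises to a double bond, and C8-C5 rises to a double bond. C7-C8 drops to a single bond. The fragments are the diene `C=CC(=C)N(C)C(C)=O` and `O=C=O`.

B: Where is the nitrogen?

A: On C8, bearing a methyl group and an acetyl group. The forecaster reasoned that its lone pair would act as a donor. It reasoned, mistakenly, that positive character growing at C5 would be passed on toward the nitrogen (such a charge can spread to C7, but not to a group on C8, the middle carbon of the allyl unit), and concluded from this that stretching the carbon-oxygen bond should be the cheaper of the two cleavages. The forecaster argued that the carbon-carbon bond would get no such help. It therefore expected the carbon-oxygen bond to be the more stretched one at the saddle point.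

B: And the height of the barrier?

A: The forecaster reasoned that two sigma bonds must be given up, and that only new conjugation and a stable small molecule would pay for them. The forecaster thought the amide donor should take something off that cost.

B: The place of the saddle point along the way?

A: The forecaster assumed a small energy change overall and expected both cleavages to be midway, so it guessed a central transition state.

B: Then geometry. Where do the two bonds begin?

A: The optimised lactone has a C4-C6 distance of 1.52 Å at the reactant end of the path and a C5-O1 distance of 1.42 Å.

B: What becomes of the carbon-carbon bond at the saddle point?

A: There the structure shows a C4-C6 distance of 1.79 Å at the transition state. On this distance, the forecast of 2.05 Å for C4-C6 is 0.26 Å longer than the calculated value.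

B: And its partner?

A: The calculation finds a C5-O1 distance of 2.15 Å. The forecast of 2.20 Å for C5-O1 is 0.05 Å longer than the calculated value and counts as a hit.

B: Lengths are one scale. How are the bond orders defined?

A: A note on that: the bond orders are of Wiberg's kind, in the IAO basis and the charges are IAO charges, at B3LYP-D3(BJ)/def2-SVP. On this scale the bond order of C4-C6 at the transition state, 0.59, is larger than that of C5-O1, 0.30.

B: What about the bonds that only change their order?

A: The carbon skeleton carries a bond order of 1.32 for C4-C7 at the transition state, a bond order of 1.44 for C8-C5 and a bond order of 1.38 for C7-C8. The departing fragment has a bond order of 1.51 for O1-C6.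

B: How far has each cleavage come?

A: In terms of progress, C4-C6 has made 39% of its change in bond order, and C5-O1 has made 68% of its change in bond order.

B: And the mean of the two?

A: For the pair, on average the two breaking bonds stand at 53% of their change in bond order. Regarding the position of the saddle point, the blind forecast that the transition state would be central holds: the transition state is central.

B: Does the oxygen take up charge on the way?

A: The oxygen carries -0.33 e on O1 at the reactant end of the path and -0.42 e on O1 at the transition state. Its carbon neighbour has -0.06 e on C5 at the reactant end of the path and -0.11 e on C5 at the transition state.

B: Now the energies. Under which convention?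

A: One statement covers them: what follows is electronic energy at M06-2X/def2-TZVP on geometries from B3LYP-D3(BJ)/def2-SVP in the gas phase wherever nothing else is named, with each barrier counted from the minimum at the reactant end of the path. Between the ends of the path the computation yields a reaction energy of -0.2 kcal/mol in electronic energy between the minima at the two ends of the path at M06-2X/def2-TZVP//B3LYP-D3(BJ)/def2-SVP in the gas phase.

B: Does a continuum around the molecule move the barrier?

A: For the polar medium, going from the gas phase to the SMD (solvation model based on density) continuum model of acetonitrile at B3LYP-D3(BJ)/def2-SVP, in electronic energy, lowers the barrier, counted from the reactant at its lowest located minimum, by 1.6 kcal/mol. For the other medium, going from the gas phase to the SMD (solvation model based on density) continuum model of toluene at B3LYP-D3(BJ)/def2-SVP, in electronic energy, moves the barrier, counted from the reactant at its lowest located minimum, by 0.4 kcal/mol, which counts as about the same.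

B: How high is the barrier itself, across the functionals?

A: On fixed geometries, with the saddle point and the minima on both sides kept as optimised at B3LYP-D3(BJ)/def2-SVP, the barrier in electronic energy above the minimum at the reactant end of the path in the gas phase comes to 40.8 kcal/mol at B3LYP-D3(BJ)/def2-SVP, 40.3 kcal/mol at B3LYP/6-31G(d), 46.3 kcal/mol at PBE0-D3(BJ)/def2-SVP, 46.4 kcal/mol at ωB97M-V/def2-TZVP and 47.7 kcal/mol at M06-2X/def2-TZVP. The blind forecast of 34.0 kcal/mol for the barrier in electronic energy above the minimum at the reactant end of the path at M06-2X/def2-TZVP//B3LYP-D3(BJ)/def2-SVP in the gas phase lies 13.7 kcal/mol under the calculated value.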